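Which way round does `[N-:9]=[N+:8]=[O:6]` add across the ring double bond of `O=[N+]([O-])[C:2]1=[CH:1]CCC1`?

Start from the drawn structures. In the alkene, C2 bears the nitro group and a ring methylene, while its neighbour across the double bond, C1, bears one hydrogen and the other ring methylene. Both carbons belong to a five-membered ring. In the other molecule O6 and N9 are the two ends and N8 stands between them, with a formal negative charge on N9 and a formal positive charge on N8. Either end can reach either alkene carbon.

Two bonds form on each path. On the nitro-bearing carbon at nitrogen path, `[N-:9]=[N+:8]=[O:6].O=[N+]([O-])[C:2]1=[CH:1]CCC1>>O=[N+]([O-])[C@@:2]12CCC[C@@H:1]1[O:6][N:8]=[N:9]2`, these are O6-C1 and N9-C2. On the nitro-bearing carbon at oxygen path, `[N-:9]=[N+:8]=[O:6].O=[N+]([O-])[C:2]1=[CH:1]CCC1>>O=[N+]([O-])[C@:2]12CCC[C@H:1]1[N:9]=[N:8][O:6]2`, they are O6-C2 and N9-C1. On both paths C1-C2 drops to a single bond, and so does O6-N8. Each product holds a five-membered ring of O6, N8, N9, C1 and C2, fused to the carbon ring along C1-C2, with the nitro group still on C2.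

The forecaster reasoned that N9 was the nucleophilic end and O6 the less nucleophilic one, which is probably mistaken, as in nitrous oxide the oxygen is usually the nucleophilic end. It reasoned that the nitro group would make C1 the electrophilic site. The forecaster thought that C2 would be the carbon where negative charge could be stabilized. On the forecaster's premise about the ends, matching ends to carbons should place N9 on C1 and O6 on C2. On that same premise, the reverse pairing would fight the polarization of both partners. The forecaster expected that the nitro-bearing carbon at oxygen path would have the lower barrier, and it guessed the size of the gap.

The setting, unless another is named: electronic energy, ωB97M-V/def2-TZVP//B3LYP-D3(BJ)/def2-SVP, the gas phase, with a barrier measured from the separated molecules. The blind forecast that the nitro-bearing carbon at oxygen path would have the lower barrier does not hold: the barrier in electronic energy above the separated molecules at ωB97M-V/def2-TZVP//B3LYP-D3(BJ)/def2-SVP in the gas phase on the nitro-bearing carbon at oxygen path, 28.4 kcal/mol, is higher than that on the nitro-bearing carbon at nitrogen path, 27.0 kcal/mol. Turning to the size of the gap, the blind forecast of 3.0 kcal/mol for the gap by which the nitro-bearing carbon at oxygen path would lie below the other, both barriers taken in electronic energy above the separated molecules at ωB97M-V/def2-TZVP//B3LYP-D3(BJ)/def2-SVP in the gas phase, came out 4.4 kcal/mol too large.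

In the calculation, the barrier in electronic energy above the separated molecules at ωB97M-V/def2-TZVP//B3LYP-D3(BJ)/def2-SVP in the gas phase of the nitro-bearing carbon at nitrogen path lies 1.4 kcal/mol below that of the nitro-bearing carbon at oxygen path. The nitro-bearing carbon at nitrogen path is favoured over the nitro-bearing carbon at oxygen path, of the paths computed.

Next come the two transition states. In each, the reacting atoms form a ring of five atoms. For what comes now, the charges are IAO charges and the bond orders are of Wiberg's kind, in the IAO basis, at B3LYP-D3(BJ)/def2-SVP. The transition state is early in both paths.

One saddle point has 2.03 Å for O6-C1 and 2.05 Å for N9-C2 at the transition state of the nitro-bearing carbon at nitrogen path. Its alkene carbons carry a charge of -0.04 e on C1 and a charge of 0.04 e on C2.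

The other saddle point has 2.11 Å for O6-C2 and 1.94 Å for N9-C1 at the transition state of the nitro-bearing carbon at oxygen path. Its alkene carbons carry a charge of -0.10 e on C1 and a charge of 0.10 e on C2. At the transition state of the nitro-bearing carbon at oxygen path, N9-C1 is further along than O6-C2.

At the two ends of the three-atom molecule, the two paths are about the same in the charge on O6 and the charge on N9, all at the transition state.

The product side comes next: the reaction energy in electronic energy between the separate, relaxed molecules of the two sides at ωB97M-V/def2-TZVP//B3LYP-D3(BJ)/def2-SVP in the gas phase on the nitro-bearing carbon at oxygen path, -15.2 kcal/mol, is lower than that on the nitro-bearing carbon at nitrogen path, -12.3 kcal/mol.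

For the final comparison, the barrier in electronic energy above the separated molecules at B3LYP-D3(BJ)/def2-SVP in the gas phase on the nitro-bearing carbon at oxygen path, 23.3 kcal/mol, and that on the nitro-bearing carbon at nitrogen path, 22.4 kcal/mol, are about the same.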